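On seeing `COC(OC)[C:2]1=[CH:5][C@H:9](C)[S:3](=O)(=O)[CH2:8]1>>COC(OC)[C:2](/[CH:5]=[CH:9]\C)=[CH2:8].O=[S:3]=O`, the forecaster thought that the two sulfur-carbon bonds would break in a single event. As drawn, from left to right, this step is a cheletropic loss of sulfur dioxide from a 3-sulfolene to a diene.

The ring has five members: S3, C8, C2, C5 and C9. S3 carries two oxo groups, C8 is a bare methylene, C9 carries a methyl group and C2 carries a dimethoxymethyl group. The ring double bond is drawn between C2 and C5. On the way to the products C9-S3 and C8-S3 break, C9-C5 rises to a double bond, C2-C8 rises to a double bond and C5-C2 drops to a single bond.

The forecaster judged the electronic barrier from how readily a ring of this kind should give up sulfur dioxide. It expected the methyl group to lower that barrier a little. The forecaster assumed that the acetal group on C2 would be a mild spectator and should not raise the barrier. For the lengths, the forecaster reasoned that the methyl group would make C9 a secondary carbon with a weaker bond to S3. It expected the character developing at that carbon to be better stabilised. C9-S3 was therefore expected to be the longer of the two breaking bonds at the transition state, with C8-S3 at the methylene end stretched less. The forecaster pictured both bonds as stretched but still unsevered at that point, with the new double bonds only partly formed. It reasoned that the ring would still be puckered there. The forecaster concluded that the transition state would be central.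

The first question is what the two sulfur-carbon bonds do. The ring in the calculation starts with a C9-S3 distance of 1.86 Å at the reactant end of the path and a C8-S3 distance of 1.83 Å. Moving along the path, the calculation arrives at a C9-S3 distance of 2.42 Å at the transition state. The forecast of 2.40 Å for C9-S3 came out 0.02 Å too short, which counts as a hit. On the methylene side the optimised structure has a C8-S3 distance of 2.33 Å. The forecast of 2.20 Å for C8-S3 came out 0.13 Å too short, which counts as a hit.

The electronic description of the same geometry comes next. The bond orders are of Wiberg's kind, in the IAO basis and the charges are IAO charges, at B3LYP-D3(BJ)/def2-SVP. The sulfur atom passes from S3 with a charge of 1.90 e at the reactant end of the path to S3 with a charge of 1.47 e at the transition state. The same comparison sets C9 with a charge of -0.28 e at the reactant end of the path beside C9 with a charge of -0.14 e at the transition state. For the methylene carbon it sets C8 with a charge of -0.45 e at the reactant end of the path beside C8 with a charge of -0.33 e at the transition state.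

Turning to the bonds themselves, the calculation has a C9-S3 bond order of 0.29 and a C8-S3 bond order of 0.34. In the carbon framework the three remaining bonds show a C9-C5 bond order of 1.38, a C2-C8 bond order of 1.37 and a C5-C2 bond order of 1.46. C9-S3 has covered 64% of the way to its product bond order, and C8-S3 has covered 55% of the way to its product bond order. The two breaking bonds have made 60% of their change in bond order on average. As to where this geometry lies between the two ends, the blind forecast that the transition state would be central holds: this is a central transition state. The path runs in one stage.

What remains is the energy of the step. Barriers are counted from the minimum at the reactant end of the path; unless something else is named they are given in electronic energy, in the gas phase, at ωB97M-V/def2-TZVP//B3LYP-D3(BJ)/def2-SVP. For the overall change the calculation yields a 17.0 kcal/mol reaction energy in electronic energy between the minima at the two ends of the path at ωB97M-V/def2-TZVP//B3LYP-D3(BJ)/def2-SVP in the gas phase. The climb itself comes out as a barrier of 39.2 kcal/mol in electronic energy above the minimum at the reactant end of the path at ωB97M-V/def2-TZVP//B3LYP-D3(BJ)/def2-SVP in the gas phase. The blind forecast of 33.0 kcal/mol for the barrier in electronic energy above the minimum at the reactant end of the path at ωB97M-V/def2-TZVP//B3LYP-D3(BJ)/def2-SVP in the gas phase came out 6.2 kcal/mol too low.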